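The bonds to be made and broken carry their atom labels in the reaction as drawn: `CC(=O)/[CH:4]=[N+:5](\C)[CH2-:2].N#C/[CH:7]=[CH:1]\C#N>>CC(=O)[C@H:4]1[N:5](C)[CH2:2][C@H:1](C#N)[C@@H:7]1C#N`. The step drawn here, read from left to right, is a 1,3-dipolar cycloaddition of an azomethine ylide to an alkene.

Two bonds have to form: C4-C7 and C2-C1. C7-C1, the double bond of the alkene, drops to a single bond, and so does C4-N5, the double bond of the ylide. Neither molecule loses an atom, and every atom of the two reactants ends up in the one product.

The ylide `[CH2-:2]/[N+:5](C)=[CH:4]/C(C)=O` has a chain of three atoms at its reacting end, C4, N5 and C2, with N5 in the middle. N5 carries the formal positive charge, a methyl group and a double bond to C4. C2 is a methylene end with the formal negative charge, joined to N5 by a single bond. C4 carries one hydrogen and an acetyl group, and the carbonyl of that acetyl group takes no part in the bond changes as drawn.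

The alkene `N#C/[CH:7]=[CH:1]\C#N` is the other reactant. C7 and C1 each carry one hydrogen and one cyano group, and the two cyano groups are drawn cis across the C7-C1 double bond. The two ends of the ylide chain pair with the two alkene carbons: C4 with C7, and C2 with C1.

The two new bonds close a neutral pyrrolidine, a ring of five atoms. In it N5 bears the methyl group and no charge, C4 the acetyl group, C7 and C1 one cyano group each, and C2 two hydrogens. C4, C7 and C1 are stereocentres as drawn. The transition state in the calculation has the exo shape, with the acetyl carbonyl s-cis to the C4-N5 double bond.

The geometries come from B3LYP-D3(BJ)/def2-SVP; the barriers, electronic energies in the gas phase, count from the complex of the two partners. The two molecules first bind to a complex that lies 11.8 kcal/mol below them at B3LYP-D3(BJ)/def2-SVP; the saddle point lies above that complex and 10.4 kcal/mol below the separated molecules: hence the barriers here count from the complex. Keep basis-set superposition in mind: with a double-zeta basis, partners that sit close use each other's basis functions, so the complex and the saddle point both come out a few kcal/mol too low relative to the separated molecules. This step's barrier is 1.4 kcal/mol at B3LYP-D3(BJ)/def2-SVP and 1.6 kcal/mol at ωB97M-V/def2-TZVP: it moves by +0.2 kcal/mol. That move has a median of +1.5 kcal/mol in its class (308 steps computed alike) and runs from +0.4 kcal/mol to +2.5 kcal/mol in eight of ten: this step lies under the lower end of that span. What to allow for on a next step of this class computed alike: 1.1 kcal/mol around the barrier at B3LYP-D3(BJ)/def2-SVP with the class's median added, as in eight of ten or more of these steps. For this step the sum is 2.9 kcal/mol and the barrier at ωB97M-V/def2-TZVP 1.6 kcal/mol: 1.3 kcal/mol apart, outside the allowance; with nothing added the two barriers lie 0.2 kcal/mol apart; this step is itself among the 308 steps counted.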